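`CN1[CH2:5][C:8](c2ccc([N+](=O)[O-])cc2)=[C:3](C)[CH2:1]1>>Cn1[cH:5][c:8](-c2ccc([N+](=O)[O-])cc2)[c:3](C)[cH:1]1.[H][H]`

`CN1[CH2:5][C:8](F)=[C:3](C)[CH2:1]1>>Cn1[cH:5][c:8](F)[c:3](C)[cH:1]1.[H][H]`

The pair shown is made of two reactions of a single class: from left to right as drawn, a loss of dihydrogen from a five-membered ring (a 1,4-elimination across the ring) each time.

The single change between the two structures is the group on C8: a 4-nitrophenyl ring in the 4-nitrophenyl member, a fluorine atom in the fluoro member. On the left-hand side of each reaction stands one molecule, a five-membered ring made of a nitrogen bearing a methyl group and four carbons. C5 and C1 are the two ring carbons bonded to that nitrogen, and each is a methylene carbon. C8 and C3 are joined by the ring's one double bond, and C3 bears a methyl group. On the right-hand side stand two molecules: the ring, now a pyrrole, and dihydrogen. The bond changes are the same in both members. The H5-H1 bond is new. H5-C5 and C1-H1 are gone, one hydrogen from each methylene carbon. C5-C8 and C3-C1 rise to double bonds, and C8-C3 drops to a single bond. The changed group sits on C8 on both sides, and C8 is itself an atom whose bonds change: it stands next to C5, the carbon that held H5, and two bonds from C1, the carbon that held H1. The nitro group of the 4-nitrophenyl member stands on the ring carbon opposite the one bonded to C8.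

Neither the level nor the medium changes: each number is a reaction energy at B3LYP-D3(BJ)/def2-SVP in the gas phase; two reaction energies within 1.0 kcal/mol of each other are too close to call; otherwise the more negative one is named as the lower; the four numbers rest on the structures optimised at B3LYP-D3(BJ)/def2-SVP, on which the harmonic frequencies are computed at the same level; either member's reaction energy is a difference between the separate, relaxed molecules of the two sides: right-hand side less left-hand side; each free energy is that of ideal gases at 1 atm and 298.15 K; where one molecule becomes two, vibration is traded for the free motion of a further molecule, and the entropy so gained puts the reaction energy in free energy below the electronic one.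

In electronic energy the 4-nitrophenyl member shows a reaction energy of 5.0 kcal/mol, the fluoro member one of 9.2 kcal/mol: the 4-nitrophenyl member is lower in reaction energy by 4.2 kcal/mol.

The 4-nitrophenyl member has a reaction energy of -9.7 kcal/mol in free energy, the fluoro member one of -6.3 kcal/mol, so that the 4-nitrophenyl member lies 3.4 kcal/mol lower.

The difference, the fluoro member's reaction energy less the 4-nitrophenyl member's, is what a formal exchange would cost or give: the fluoro member's reaction forwards together with the 4-nitrophenyl member's backwards.

The 4-nitrophenyl member's reaction energy shifts by -14.7 kcal/mol between electronic energy and free energy; the fluoro member's shifts by -15.5 kcal/mol: the difference goes from +4.2 kcal/mol to +3.4 kcal/mol, a change of 0.8 kcal/mol.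

The count for this class covers 213 pairs built from 178 reactions: a pair's difference changes by a median of 0.2 kcal/mol, against 14.7 kcal/mol for a reaction energy alone, both as sizes; in eight pairs out of ten the change is 0.4 kcal/mol or less; 88 pairs can be ranked in electronic energy, and in free energy the ranking is unchanged in 74, reversed in none and lost, as too close, in 14; this pair was itself counted.

Given a further pair from this class, the difference in electronic energy serves as the estimate in free energy, to within 0.4 kcal/mol eight times out of ten; of the 88 ranked pairs the ranking survives in 74; single reaction energies are shifted at least twice as much, 14.7 kcal/mol against 0.2 kcal/mol in the median; the accuracy of the harmonic treatment is not what these counts test.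

The rule, applied to this pair, misses by 0.8 kcal/mol, outside the 0.4 kcal/mol allowed; the ranking is the same both times: the 4-nitrophenyl member lies lower in electronic energy and in free energy.

How often such an estimate holds was counted on some computed cases of the class; for further cases it may hold less often.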